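We begin at the board with the groups on the reacting atoms in `CC(=O)[C:8]#[N+:6][N-:5]C.CC[C:3]#[C:4]C>>CC[c:3]1[c:8](C(C)=O)[n:6][n:5](C)[c:4]1C`. C8 carries an acetyl group and N5 a methyl group, with N6 between them. On the alkyne, C3 carries an ethyl group and C4 a methyl group. The step drawn here, read from left to right, is a 1,3-dipolar cycloaddition of a nitrile imine to an alkyne. Two bonds form, C8-C3 and N5-C4, and they close a ring of five atoms.

What should we make of this from the structures alone? The forecaster reasoned that the acetyl group on C8 would stabilize the nitrile imine and leave it less eager to react. It reasoned that the acetyl on C8 would meet the ethyl on C3 at one forming bond. It thought that the methyl on N5 would meet the methyl on C4 at the other. Both effects should push the barrier up. Turning the nitrile imine and the alkyne into an aromatic ring should be strongly downhill. The forecaster thought that the groups around the ring would take some of that back and that the acetyl group would give up some conjugation.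

Now we need numbers, and a convention for them: unless the sentence names something else, read every energy as electronic energy at ωB97M-V/def2-TZVP on geometries from B3LYP-D3(BJ)/def2-SVP in the gas phase and every barrier as measured from the separated molecules. For the saddle point of this step the calculation finds a barrier that comes to 9.6 kcal/mol in electronic energy above the separated molecules at ωB97M-V/def2-TZVP//B3LYP-D3(BJ)/def2-SVP in the gas phase. The blind forecast of 14.0 kcal/mol for the barrier in electronic energy above the separated molecules at ωB97M-V/def2-TZVP//B3LYP-D3(BJ)/def2-SVP in the gas phase was 4.4 kcal/mol too high.

That same saddle point carries several correct numbers, so we go through them one kind of energy at a time. Zero-point energy is the vibrational energy that a molecule keeps even at absolute zero. Adding it, we write a barrier that comes to 10.5 kcal/mol in electronic energy with zero-point energy above the separated molecules at ωB97M-V/def2-TZVP//B3LYP-D3(BJ)/def2-SVP in the gas phase. Next on the board comes a barrier that comes to 10.0 kcal/mol in enthalpy above the separated molecules at ωB97M-V/def2-TZVP//B3LYP-D3(BJ)/def2-SVP in the gas phase. Turning to free energy, we have a barrier that comes to 24.2 kcal/mol in free energy (harmonic, 1 atm) above the separated molecules at ωB97M-V/def2-TZVP//B3LYP-D3(BJ)/def2-SVP in the gas phase. The treatment of the low modes brings us to a barrier that comes to 24.2 kcal/mol in free energy (low modes after Grimme, 1 atm) above the separated molecules at ωB97M-V/def2-TZVP//B3LYP-D3(BJ)/def2-SVP in the gas phase. A change of standard state gives a barrier that comes to 22.3 kcal/mol in free energy (harmonic, 1 M) above the separated molecules at ωB97M-V/def2-TZVP//B3LYP-D3(BJ)/def2-SVP in the gas phase. With both changes in place we write a barrier that comes to 22.3 kcal/mol in free energy (low modes after Grimme, 1 M) above the separated molecules at ωB97M-V/def2-TZVP//B3LYP-D3(BJ)/def2-SVP in the gas phase.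

Now we keep the geometries and change the level. One set of structures, the saddle point and the minima on both sides as optimised at B3LYP-D3(BJ)/def2-SVP, gives a barrier in electronic energy above the separated molecules in the gas phase of 5.2 kcal/mol at B3LYP-D3(BJ)/def2-SVP, 8.4 kcal/mol at B3LYP-D3(BJ)/def2-TZVP, 8.2 kcal/mol at PBE0-D3(BJ)/def2-TZVP and 9.6 kcal/mol at ωB97M-V/def2-TZVP. With B3LYP-D3(BJ)/def2-SVP as the reference, B3LYP-D3(BJ)/def2-TZVP//B3LYP-D3(BJ)/def2-SVP gives a barrier, counted from the separated molecules, that is 3.2 kcal/mol higher, in electronic energy in the gas phase. With B3LYP-D3(BJ)/def2-SVP as the reference, PBE0-D3(BJ)/def2-TZVP//B3LYP-D3(BJ)/def2-SVP gives a barrier, counted from the separated molecules, that is 3.0 kcal/mol higher, in electronic energy in the gas phase.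

Solvent models come last on our list. Going from the gas phase to a conductor-like polarizable continuum model of acetonitrile at B3LYP-D3(BJ)/def2-SVP, in electronic energy, raises the barrier, counted from the separated molecules, by 2.8 kcal/mol. Going from the gas phase to the SMD (solvation model based on density) continuum model of acetonitrile at B3LYP-D3(BJ)/def2-SVP, in electronic energy, raises the barrier, counted from the separated molecules, by 3.2 kcal/mol. Going from the gas phase to a conductor-like polarizable continuum model of toluene at B3LYP-D3(BJ)/def2-SVP, in electronic energy, raises the barrier, counted from the separated molecules, by 1.6 kcal/mol. Going from the gas phase to the SMD (solvation model based on density) continuum model of toluene at B3LYP-D3(BJ)/def2-SVP, in electronic energy, raises the barrier, counted from the separated molecules, by 2.1 kcal/mol.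

Where does the step lead? The path ends at a -107.6 kcal/mol reaction energy in electronic energy between the minima at the two ends of the path at ωB97M-V/def2-TZVP//B3LYP-D3(BJ)/def2-SVP in the gas phase. The geometry's own level has a -103.3 kcal/mol reaction energy in electronic energy between the minima at the two ends of the path at B3LYP-D3(BJ)/def2-SVP in the gas phase. The separated species show a -114.2 kcal/mol reaction energy in electronic energy between the separate, relaxed molecules of the two sides at ωB97M-V/def2-TZVP//B3LYP-D3(BJ)/def2-SVP in the gas phase. The blind forecast of -72.0 kcal/mol for the reaction energy in electronic energy between the separate, relaxed molecules of the two sides at ωB97M-V/def2-TZVP//B3LYP-D3(BJ)/def2-SVP in the gas phase was 42.2 kcal/mol too high.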